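`C[Si](C)(C)C[C:6]#[N+:3][CH-:7][C:4](C)=[O:9]>>C[Si](C)(C)C[c:6]1[o:9][c:4](C)[cH:7][n:3]1`

`C[C:4](=[O:9])[CH-:7][N+:3]#[C:6]C1OCCO1>>C[c:4]1[o:9][c:6](C2OCCO2)[n:3][cH:7]1`

The two reactions shown share their class: either one, taken from left to right as drawn, is a ring closure of a C-acyl nitrile ylide to an oxazole.

The one change between the two structures is the group on C6: a (trimethylsilyl)methyl group in the (trimethylsilyl)methyl member, a 1,3-dioxolan-2-yl group in the 1,3-dioxolan-2-yl member. On the left-hand side of each reaction stands an open chain, with C6 triple-bonded to N3, N3 bonded to C7, C7 bonded to the carbonyl carbon C4, and C4 double-bonded to O9. N3 bears a formal positive charge and C7 a formal negative one. On the right-hand side stands an oxazole, an uncharged five-membered ring. The new bond is C6-O9, and it closes the ring of O9, C4, C7, N3 and C6. No bond breaks outright; the triple bond C6-N3 becomes a ring bond. C4-O9 drops to a single bond. C7-C4 gains double-bond character. The changed group sits directly on C6, an atom whose bonds change, on both sides: at the end of the chain on the left, and on the ring carbon between O9 and N3 on the right. In the (trimethylsilyl)methyl member a methylene carbon stands between C6 and the silicon. In the 1,3-dioxolan-2-yl member the group's ring carbon that carries both its oxygens is the atom bonded to C6.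

The reaction energies compared are electronic ones, from the single level B3LYP-D3(BJ)/def2-SVP; two reaction energies within 1.0 kcal/mol of each other are too close to call; otherwise the more negative one is named as the lower; both reaction energies are defined alike: the difference between the reactant and the product, each at its lowest located minimum, with the left-hand side subtracted; the four numbers rest on the structures optimised in the gas phase. Taken in the gas phase, the reaction energy is -34.0 kcal/mol in the (trimethylsilyl)methyl member's case and -38.9 kcal/mol in the 1,3-dioxolan-2-yl member's; the two differ by 4.9 kcal/mol, with the 1,3-dioxolan-2-yl member the lower. In a conductor-like polarizable continuum model of acetonitrile, -32.2 kcal/mol is computed as the reaction energy of the (trimethylsilyl)methyl member, -38.2 kcal/mol as that of the 1,3-dioxolan-2-yl member; the 1,3-dioxolan-2-yl member's reaction energy is the lower of the two, by 6.0 kcal/mol. On paper, the 1,3-dioxolan-2-yl member's reaction forwards and the (trimethylsilyl)methyl member's backwards add up to an exchange, whose energy is the 1,3-dioxolan-2-yl member's reaction energy less the (trimethylsilyl)methyl member's. The step from the gas phase to the conductor-like model of acetonitrile changes the reaction energy of the (trimethylsilyl)methyl member by +1.8 kcal/mol and that of the 1,3-dioxolan-2-yl member by +0.7 kcal/mol; the difference between the two changes by 1.1 kcal/mol, from -4.9 kcal/mol to -6.0 kcal/mol. Within the class (40 counted pairs from 41 reactions), one reaction energy shifts by 1.2 kcal/mol and a pair's difference by 0.6 kcal/mol (median sizes); in eight pairs out of ten the difference changes by 0.8 kcal/mol at most; a lower member is named in the gas phase in 29 pairs; in the conductor-like model of acetonitrile that member stays lower in 26, gives way in none, and the call is too close in 3; the pairs counted for the class include this pair. If a further pair from the class is to be judged, the difference in the gas phase is kept as the estimate in the conductor-like model of acetonitrile, with 0.8 kcal/mol either way covering eight cases out of ten; of the 29 ranked pairs the ranking survives in 26; for a single reaction energy the median shift is 1.2 kcal/mol: at least twice a difference's 0.6 kcal/mol; the accuracy of the continuum model is not what these counts test. The rule, applied to this pair, misses by 1.1 kcal/mol, outside the 0.8 kcal/mol allowed; in the gas phase as in the conductor-like model of acetonitrile, the lower reaction energy belongs to the 1,3-dioxolan-2-yl member.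

How often such an estimate holds was counted on some computed cases of the class; for further cases it may hold less often.

B3LYP-D3(BJ)/def2-SVP puts the gas-phase reaction energies too high: on the same geometries ωB97M-V/def2-TZVP gives -42.2 kcal/mol for the (trimethylsilyl)methyl member and -47.0 kcal/mol for the 1,3-dioxolan-2-yl member.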